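Notes to self on this step, starting from the drawing: `C[N+:5]([B-:4](F)(F)[CH2:9][C:6](C1CCC1)=[CH2:3])=[CH2:8]>>C[N:5]([B:4](F)F)[CH2:8][CH2:3][C:6](C1CCC1)=[CH2:9]`. On the left, boron B4 carries two fluorines and a formal minus charge, and it is tied to C9, a methylene group. Its neighbour N5 carries a methyl group and the formal plus charge, and a double bond runs from N5 to C8, a bare methylene end. C6 bears a cyclobutyl group and a double bond to C3, the terminal methylene of the alkene. As drawn, from left to right, this step is a transfer of the allyl group from boron to the imine carbon within the adduct of an allylborane with an imine, over a ring of six, giving an aminoborane.

The left side is one molecule, `[CH2:3]=[C:6]([CH2:9][B-:4](F)(F)[N+:5](=[CH2:8])C)C1CCC1`, neutral overall, with its two formal charges on neighbouring atoms. The right side is also one molecule, `[CH2:9]=[C:6]([CH2:3][CH2:8][N:5](C)[B:4](F)F)C1CCC1`, and it has no formal charges. C3-C8 is the new bond, and it links the terminal methylene of the alkene to the imine carbon. C9-B4 breaks. Among the drawn double bonds, N5-C8 drops to a single bond, C3-C6 drops to a single bond, and C6-C9 rises to a double bond. C9 is now the terminal methylene of the alkene on the right, and the cyclobutyl group stands on the inner alkene carbon C6. C3 and C8 are now the two methylene groups of a chain running from N5 to C6.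

The geometries, the harmonic frequencies and the energies all come from one level, B3LYP-D3(BJ)/def2-SVP in the gas phase; in this class one molecule becomes another; a reaction energy here is the product side's energy less the reactant side's, taken between the reactant and the product, each at its lowest located minimum. This step's reaction energy is -23.7 kcal/mol in electronic energy and -21.6 kcal/mol with zero-point energy: a correction of +2.1 kcal/mol. Zero-point energy is what vibrations hold even at absolute zero, and the correction is its change from the reactant side to the product side; no molecule is gained or lost here, so the correction reflects stiffer or softer vibrations, not more or fewer of them. Whatever the class, over 17,607 computed steps in which one molecule becomes another, the largest with 26 non-hydrogen atoms, the corrections centre on a median of 0.0 kcal/mol, with four in five between -0.9 kcal/mol and +1.9 kcal/mol; for any such step of a class not counted here the rule by the count of molecules lets the electronic reaction energy stand as the estimate; margin 1.9 kcal/mol. Within the class, over 192 counted steps, the correction has its median at +1.8 kcal/mol; +1.5 kcal/mol to +2.1 kcal/mol holds four of five; the step told here stands at the upper end of that range. The class's own rule puts the reaction energy with zero-point energy of a further step of the class at its electronic reaction energy plus 1.8 kcal/mol, margin 0.3 kcal/mol, that range's farthest reach from its median, which covers at least four in five of the counted steps; such a margin covers the correction alone and says nothing of how accurate either reaction energy is. Worked on this step, the rule by the count of molecules keeps -23.7 kcal/mol; the calculation has -21.6 kcal/mol; the two lie 2.1 kcal/mol apart, outside the count's margin of 1.9 kcal/mol. By the class's median, -23.7 kcal/mol plus 1.8 kcal/mol, the estimate for this step is -21.9 kcal/mol: a gap of 0.3 kcal/mol to the computed -21.6 kcal/mol, inside the class's margin of 0.3 kcal/mol; of the two the class's rule lands nearer.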